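Student: Which bonds change in `O=C1CC[N+:4](=[CH2:6])[N-:5]1.C/[CH:8]=[CH:1]/CO>>C[C@@H:8]1[CH2:6][N:4]2CCC(=O)[N:5]2[C@H:1]1CO`, and what do two calculations on this one step tell me?

Tutor: The bonds to make are C6-C8 and N5-C1, while C6-N4 drops to a single bond and C8-C1 drops to a single bond. As drawn, from left to right, this step is a 1,3-dipolar cycloaddition of an azomethine imine to an alkene. Take the left side, starting with the azomethine imine. It is a five-membered ring of three carbons and two nitrogens, with N4 and N5 bonded to each other. N4 carries the positive formal charge and, outside the ring, a double bond to the methylene carbon C6. N5 carries the negative formal charge and is bonded to the ring's carbonyl carbon. The alkene is an open chain with a trans double bond between C8 and C1. C8 bears a methyl group, C1 bears a hydroxymethyl group, and each of the two has one hydrogen. On the right stands one neutral molecule with two five-membered rings that share the bond between the two nitrogens. The new ring runs through C6, C8, C1, N5 and N4. Here N4 and N5 have no formal charge, and each has three single bonds. C8 and C1 are stereocentres, each drawn with a defined configuration.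

A reaction energy is the difference between the separate, relaxed molecules of the two sides; the energies are electronic, in the gas phase; the two levels differ in how the energy is computed, not in the structures: the geometries are those of B3LYP-D3(BJ)/def2-SVP. The reaction energy of this step is -50.3 kcal/mol at B3LYP-D3(BJ)/def2-SVP, -51.0 kcal/mol at ωB97M-V/def2-TZVP, a shift of -0.7 kcal/mol. Over 494 counted steps of this class, the median shift is -2.0 kcal/mol and eight of ten fall between -2.9 kcal/mol and -0.6 kcal/mol; among those counted, this step lies inside that span. For a further step in this class, its reaction energy at B3LYP-D3(BJ)/def2-SVP less 2.0 kcal/mol stands for the one at ωB97M-V/def2-TZVP, with a margin of 1.4 kcal/mol, that span's farthest reach from its median; it is the shift's spread that the margin measures: how near either level comes to the true value is another matter; a margin of more than half the median (1.4 kcal/mol on 2.0 kcal/mol) leaves the sign of the shift settled in eight cases of ten and its size open between -2.9 kcal/mol and -0.6 kcal/mol: what carries over is which way, not how far. Applied to this step, the rule turns -50.3 kcal/mol into -52.3 kcal/mol (less 2.0 kcal/mol); at ωB97M-V/def2-TZVP the calculation gives -51.0 kcal/mol, a gap of 1.3 kcal/mol, inside the margin; the rule aside, only 0.7 kcal/mol separates the value at B3LYP-D3(BJ)/def2-SVP from the value at ωB97M-V/def2-TZVP: the estimate lies further off than that.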